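The forecaster could see two drawn molecules, the list of bonds that change and the kind of calculation that was asked for. No energy, no length and no bond order lay before it. To name the two molecules: partner A is `[O-:8][N+:5]#[C:9]Br`, which bears N5, O8 and C9, and partner B is `[CH2:3]=[C:7](CO)C(=O)OC`, which bears C3 and C7. In the product `COC(=O)[C@@:7]1(CO)[CH2:3][C:9](Br)=[N:5][O:8]1` they are joined in a ring of five atoms, closed by two new bonds: C9-C3 forms, and O8-C7 forms.

How would the two ends of partner A meet the double bond of partner B? The forecaster pictured both bonds being made in a single transition state. It reasoned that the ester group on C7 would pull down the empty orbital of the alkene, so that donation from the filled orbital of partner A should be the main interaction. The forecaster thought that this empty orbital would weigh most on C3. On this ground it expected C9-C3 to be the shorter of the two contacts at the saddle point. It also expected the two substituents on C7 to keep O8-C7 back.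

How high would the barrier be, and where on the path would the saddle point stand? The forecaster reasoned that a cycloaddition of this type should have a low barrier. It expected the reactants to be only slightly distorted at the saddle point, and it expected both forming bonds to be still long there. The forecaster thought that the two substituents on C7 would add somewhat to the cost.

What does the geometry look like? In the optimised saddle point the reacting atoms form a ring of five atoms, and the carbon-carbon contact comes out as a C9-C3 distance of 2.22 Å at the transition state. The forecast of 2.18 Å for C9-C3 was 0.04 Å too short, which counts as a hit. For reference, the finished bond shows a C9-C3 distance of 1.50 Å at the product end of the path.

The second contact is the one from oxygen to the substituted carbon. The same structure has an O8-C7 distance of 2.49 Å at the transition state. On this length, the forecast of 2.50 Å for O8-C7 was 0.01 Å too long, which counts as a hit. In the isoxazoline ring the calculation ends with an O8-C7 distance of 1.45 Å at the product end of the path.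

How far have the bonds come? A convention is needed here: bond orders are Wiberg bond orders in the IAO basis and charges are IAO charges, at B3LYP-D3(BJ)/def2-SVP. By this count C9-C3 has made 27% of its change in bond order at the transition state, and O8-C7 has made 16% of its change in bond order. The calculation adds that on average the two forming bonds stand at 21% of their change in bond order. As to the place of the saddle point on the path, the blind forecast that the transition state would be early holds: the saddle point is early.

What does the climb cost? For the energies, the level is ωB97M-V/def2-TZVP//B3LYP-D3(BJ)/def2-SVP in the gas phase and the energies are given in electronic energy, unless something else is named; a barrier is counted from the complex of the two partners. The two partners must be bent into shape, and the electronic distortion energy of partner B at B3LYP-D3(BJ)/def2-SVP in the gas phase, 2.9 kcal/mol, is smaller than that of partner A, 12.5 kcal/mol. Against this cost stands an electronic interaction energy of -13.1 kcal/mol between the two distorted partners at the transition state at B3LYP-D3(BJ)/def2-SVP in the gas phase. The path ends with a reaction energy of -53.4 kcal/mol in electronic energy between the minima at the two ends of the path at ωB97M-V/def2-TZVP//B3LYP-D3(BJ)/def2-SVP in the gas phase. Between the complex and the saddle point the calculation finds a barrier of 12.0 kcal/mol in electronic energy above the complex of the two partners at ωB97M-V/def2-TZVP//B3LYP-D3(BJ)/def2-SVP in the gas phase. The blind forecast of 14.0 kcal/mol for the barrier in electronic energy above the complex of the two partners at ωB97M-V/def2-TZVP//B3LYP-D3(BJ)/def2-SVP in the gas phase was 2.0 kcal/mol too high, which counts as a hit.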